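How high is the barrier for the step drawn here? `[Rh+2:6]<-1<-2<-3<-4(<-[n:4]5c(n(/N=C/c6ccccc6)c(c6c5cccc6)=O)-c5[cH:5]cccc5)([O:3]C(C)=[O:1])<-[cH]5[cH-]4[cH]1[cH]3[cH]52>>[Rh+2:6]<-1<-2<-3<-45(<-[n:4]6c(-c7[c:5]5cccc7)n(/N=C/c5ccccc5)c(c5ccccc56)=O)(<-[O:3]=C(C)[OH:1])<-[cH-]5[cH]1[cH]4[cH]2[cH]35` What happens here is a carbon-hydrogen cleavage at rhodium in which a bound carboxylate takes the hydrogen. As drawn, Rh6-C5 and H5-O1 form, and C5-H5 breaks. Both geometries and energies were taken from a neural network potential named OrbMol v2. The ligands on Rh6 at the start include cyclopentadienyl and acetate; the acetate holds the metal through O3, and O1 stays off the metal. A further ligand is the nitrogen N4 of a quinazolinone frame, and the aryl ring that bears C5 and H5 hangs from the carbon next to N4. The ring nitrogen beside that carbon carries an imine chain ending in a phenyl ring. At the start C5 touches Rh6, though the drawing shows no bond. In the final form a new ring runs through Rh6, N4 and C5, and the acetic acid stays on Rh6 through O3. The system holds a single positive charge overall, and the counterion was left out.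

The forecaster saw the structures, the kind of step and a remark on the starting form, and no number. It took the start for a preorganised, weakly agostic-like complex, in which the contact of C5 with Rh6 had already paid part of the cost of bringing the arene to the metal. It pictured a concerted, ambiphilic shift in which Rh6 accepted electron density from the C5-H5 bond while O1 pulled the proton away and O3 stayed bound. The unsubstituted ring and the positive charge, it reasoned, made the metal electrophilic and kept the barrier modest, though twisting the aryl group into the plane of the new metal-containing ring and the bulky imine-bearing substituent on nitrogen added some cost. For the end it weighed a strong metal-aryl bond, a new chelate and bound neutral acetic acid against the lost metal-acetate and carbon-hydrogen bonds, and judged the balance mildly downhill. At the transition state it placed the Rh6-C5 bond as already nearly formed, the C5-H5 bond as clearly stretched, and the proton about midway to O1, a little nearer carbon.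

The calculation answers the opening question through its energies, and these rest on a correction. OrbMol v2 approximates ωB97M-V/def2-TZVPD; a small network taught at that level on like steps corrected its electronic energies. Electronic energies include no zero-point energy, and a hydrogen moves in this step. Gas-phase electronic energy is meant, counted from the starting form. The calculation gives a climb of 7.0 kcal/mol to the saddle point. A single starting conformer underlies the barrier. For the barrier the guess was 12.0 kcal/mol, 5.0 kcal/mol too high. Opening the carboxylate chelate comes before this step and is not in the barrier. The step ends 12.3 kcal/mol below its start, and the final form faces a return barrier of 19.3 kcal/mol. The guess of -3.0 kcal/mol for end minus start proved 9.3 kcal/mol too high.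

The ligands that stay on the metal come next in the account. Rh6-N4 passes from 2.09 Å in the starting form to 2.10 Å at the top of the barrier and to 2.08 Å in the final form. Rh6-O3 is 2.02 Å in the starting form, 2.06 Å at the top of the barrier and 2.15 Å in the final form. The angles at the metal and at the moving hydrogen follow. At the top of the barrier the angle N4-Rh6-C5 is 77°, in the final form 78°. At the top of the barrier the angle O3-Rh6-C5 comes to 100°. At the top of the barrier the angle C5-H5-O1 comes to 169°. The bonds in play complete the picture. H5-O1 is 1.35 Å at the top of the barrier and 0.98 Å in the final form. C5-H5 is 1.09 Å in the starting form and 1.30 Å at the top of the barrier. On C5-H5 at the transition state the forecaster said 1.34 Å, which is 0.04 Å too long. At the top of the barrier Rh6-C5 reads 2.20 Å; it is 2.54 Å in the starting form and 2.01 Å in the final form. The guess for Rh6-C5 in the transition state, 2.18 Å, turned out 0.02 Å too short.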